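Study notes on one step, to keep for later: `Cl[C:2]1=[CH:4]C[CH:1]=[CH:3]1.N#Cc1cccc([CH:6]=[O:8])c1>>N#Cc1cccc([C@H:6]2[C@H:4]3C[C@H:1]([CH:3]=[C:2]3Cl)[O:8]2)c1`.

The forecaster thought a carbonyl group would make a poor partner here, with a pi bond both polarised and strong.

As drawn, from left to right, this step is a hetero-Diels-Alder reaction of a diene with a heterodienophile.

Partner A is `Cl[C:2]1=[CH:4]C[CH:1]=[CH:3]1`, which bears C1, C2, C3 and C4, and partner B is `N#Cc1cccc([CH:6]=[O:8])c1`, which bears C6 and O8.

Reading the drawing: partner A is a five-membered ring with a methylene carbon between C4 and C1, double bonds at C4-C2 and C3-C1, and the chlorine on C2. Partner B has a cyano group on its benzene ring, meta to the formyl group, whose carbon is C6 and whose oxygen is O8. Two bonds form, C4-C6 and C1-O8. C4-C2, C3-C1 and C6-O8 each drop to a single bond, while C2-C3 rises to a double bond. The new ring of six atoms holds C4, C2, C3, C1, O8 and C6, and the methylene carbon still links C4 and C1.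

The forecaster reasoned that the diene would need enough electron density to attack C6. It reasoned that the cyano group would pull density out of the benzene ring and leave C6 more electrophilic. The forecaster judged the chlorine on C2 mildly withdrawing, so the diene should get no strong activation from it. The forecaster concluded that the barrier should stand above that of an all-carbon partner, with a small reduction from the cyano group. The forecaster expected C4 to attack C6, so C4-C6 should be the more developed bond. The forecaster expected C1-O8 to stay noticeably longer. With one bond developed, one still open and a moderately exothermic reaction, the transition state should fall midway along the path.

Now to the calculation. The setting, unless another is named: enthalpy, B3LYP-D3(BJ)/def2-SVP, the gas phase, with a barrier measured from the separated molecules. The path computed for this step runs through the exo saddle point, though the endo one is lower in energy.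

What do the orbitals of the two separate molecules look like? Partner A brings the HOMO of partner A at -6.2 eV and the LUMO of partner A at -0.9 eV. Partner B brings the HOMO of partner B at -7.6 eV and the LUMO of partner B at -2.5 eV. Pairing them across the two molecules, the gap from the HOMO of partner A to the LUMO of partner B, 3.7 eV, is smaller than the gap from the HOMO of partner B to the LUMO of partner A, 6.7 eV.

What does it cost to get both molecules into shape for reaction? On that item, the electronic distortion energy of partner A at B3LYP-D3(BJ)/def2-SVP in the gas phase, 23.8 kcal/mol, is larger than that of partner B, 16.0 kcal/mol. Bringing in the attraction between the two partners, the 23.8 kcal/mol of electronic energy to distort partner A, the 16.0 kcal/mol of electronic energy to distort partner B and the electronic interaction energy of -24.5 kcal/mol between them add up to the barrier of 15.3 kcal/mol in electronic energy above the separated molecules at B3LYP-D3(BJ)/def2-SVP in the gas phase.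

How high is the climb in enthalpy? The step has a barrier that comes to 16.6 kcal/mol in enthalpy above the separated molecules at B3LYP-D3(BJ)/def2-SVP in the gas phase. The blind forecast of 26.0 kcal/mol for the barrier in enthalpy above the separated molecules at B3LYP-D3(BJ)/def2-SVP in the gas phase came out 9.4 kcal/mol too high.

Over the whole step there is a reaction energy that comes to -4.7 kcal/mol in enthalpy between the separate, relaxed molecules of the two sides at B3LYP-D3(BJ)/def2-SVP in the gas phase.

How far apart are the atoms of the two new bonds at the top of the climb? The optimised structure has C4-C6 at 1.97 Å at the transition state. The forecast of 2.05 Å for C4-C6 came out 0.08 Å too long, which counts as a hit.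

The carbon-oxygen contact comes next, with C1-O8 at 2.06 Å. The forecast of 2.25 Å for C1-O8 came out 0.19 Å too long.

For comparison, the finished bonds come in with C4-C6 at 1.57 Å at the product end of the path and C1-O8 at 1.46 Å.

Bond orders are Wiberg bond orders in the IAO basis and charges are IAO charges.

The saddle point has a single imaginary frequency of 528i cm-1. In that motion, of the stretching of the two forming bonds in the imaginary mode, C4-C6 makes up 71%.

What has happened to the drawn bonds by then? The two new bonds stand at a C4-C6 bond order of 0.51 at the transition state and a C1-O8 bond order of 0.35. Within the old diene the structure carries a C2-C3 bond order of 1.43, a C4-C2 bond order of 1.28 and a C3-C1 bond order of 1.39. The carbonyl group keeps a C6-O8 bond order of 1.37.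

Does charge move between the partners? Here partner A has given up 0.29 e of charge at the transition state, and partner B has taken up 0.29 e of charge at the transition state.

As for the shape of the path, along the path the bonds change in one stage.

How far along have the new bonds come? C4-C6 has made 55% of its change in bond order at the transition state, and C1-O8 has made 39% of its change in bond order. The two forming bonds have made 47% of their change in bond order on average. The blind forecast that the transition state would be central holds: the transition state is central.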